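Question: how does `C1C[O:1][CH2:4][O:5]C1` give up molecular hydrogen from its acetal carbon, where on the path does the transition state lie, and how high is the barrier?

The reactant is a six-membered ring. C4 is a methylene carbon that sits between the two ring oxygens O1 and O5 and carries the two hydrogens H4a and H4b. A chain of three further methylene carbons joins O1 to O5 on the other side of the ring. The labelled reaction is `C1C[O:1][CH2:4][O:5]C1>>C1C[O+:1]=[C-:4][O:5]C1.[H][H]`. C4-H4a breaks, C4-H4b breaks, and the new bond H4a-H4b forms. The products are `[H][H]` and the ring `[C-:4]1=[O+:1]CCC[O:5]1`, in which C4 keeps only its two oxygen neighbours and is drawn with a negative formal charge next to a positive O1. The three reacting atoms C4, H4a and H4b make up a three-membered ring at the transition state.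

What would one expect from the structures alone? The forecaster reasoned that the two oxygens should steady the carbon that is left with two neighbours, yet that the step would still cost much energy. It reasoned that this cost and a further barrier for the reverse insertion should add up, so the forward barrier was expected to be high. The forecaster argued that a step so costly should have a transition state like the products, so a late one was expected. The forecaster thought that the two hydrogens on C4 would differ in the ring and that one would loosen sooner; it guessed that C4-H4a would change before C4-H4b. The forecaster pictured a single saddle with no intermediate, so the path should run in one stage.

Now along the path. On conventions: unless something else is named, an energy here is an electronic energy at B3LYP-D3(BJ)/def2-SVP in the gas phase, and a barrier is counted from the minimum at the reactant end of the path. Further, the bond orders are of Wiberg's kind, in the IAO basis and the charges are IAO charges.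

Near the reactant end, the thing to look at is how each of the two bonds from C4 to hydrogen stands and how far apart the two hydrogens are: at 4% of the stretch of the path in which the bonds change the electronic energy at B3LYP-D3(BJ)/def2-SVP in the gas phase is 47.8 kcal/mol above the minimum at the reactant end of the path, with H4a-H4b at 1.58 Å (bond order 0.01), C4-H4a at 1.09 Å (0.91), C4-H4b at 1.51 Å (0.79).

Where is the top of the path? The calculation gives the transition state lies at 39% of the stretch of the path in which the bonds change. On its position: the blind forecast that the transition state would be late does not hold: judged by how far the bond changes have come, the transition state is early. For the two hydrogens there, the calculation finds that C4-H4b is further along than H4a-H4b at the transition state.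

How high is that top? The calculation gives a barrier of 82.2 kcal/mol in electronic energy above the minimum at the reactant end of the path at B3LYP-D3(BJ)/def2-SVP in the gas phase. A single-point energy on the same geometry gives a barrier of 87.9 kcal/mol in electronic energy above the minimum at the reactant end of the path at ωB97M-V/def2-TZVP//B3LYP-D3(BJ)/def2-SVP in the gas phase. On the height: the blind forecast of 80.0 kcal/mol for the barrier in electronic energy above the minimum at the reactant end of the path at B3LYP-D3(BJ)/def2-SVP in the gas phase came out 2.2 kcal/mol too low.

Beyond the top, what matters is whether the two hydrogens already form a molecule of their own and what still ties them to C4: at 76% of the stretch of the path in which the bonds change the electronic energy at B3LYP-D3(BJ)/def2-SVP in the gas phase is 68.7 kcal/mol above the minimum at the reactant end of the path, with H4a-H4b at 0.76 Å (bond order 0.84), C4-H4a at 1.71 Å (0.14), C4-H4b at 2.29 Å (0.11).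

Do the bonds change in separate phases? On the course of the path: the blind forecast that the path would run in one stage holds: along the path the bonds change in one stage. On the sequence of the two bonds from C4 to hydrogen: the forecast that C4-H4a would change before C4-H4b along the path has the numbers leaning against it: they put C4-H4b ahead, though not by enough on every measure for a firm call.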